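`[CH2:3]=[S+:2][O-:4].FC(F)(F)[C:6]#[CH:5]>>FC(F)(F)[C:6]1=[CH:5][O:4][S:2][CH2:3]1`

`[CH2:3]=[S+:2][O-:4].c1ccc([C:6]#[CH:5])nc1>>c1ccc([C:6]2=[CH:5][O:4][S:2][CH2:3]2)nc1`

The two reactions drawn here belong to one class: read from left to right, each is a 1,3-dipolar cycloaddition of a sulfine (a thiocarbonyl oxide) to an alkyne.

Shared by both: the sulfine, a three-atom chain with S2 in the middle carrying the positive formal charge, O4 at one end carrying the negative formal charge, and the methylene carbon C3 at the other end, double-bonded to S2. Also shared: the alkyne unit, where C5 carries a hydrogen and is triple-bonded to C6. Two bonds form in each reaction, C3-C6 and O4-C5, and these join the two ends of the sulfine chain across the alkyne: C3 bonds to the substituted carbon, O4 to the carbon with the hydrogen. Nothing is drawn as breaking outright. C3-S2 drops to a single bond, and C6-C5 drops to a double bond. The one thing that differs is the group on C6, an atom that takes on a new bond. In the trifluoromethyl member that group is a carbon carrying three fluorines. In the 2-pyridyl member it is a six-membered ring with one nitrogen, joined to C6 through the ring carbon next to that nitrogen. Each product is a neutral five-membered ring, running C6, C5, O4, S2, C3, with the group still on C6.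

All barriers here are electronic energies from one level, B3LYP-D3(BJ)/def2-SVP; gaps of 1.0 kcal/mol or less are left uncalled; either member's barrier starts from the separated molecules; the energies in both media rest on the geometries optimised in the gas phase.

In the gas phase, the trifluoromethyl member has a barrier of 7.9 kcal/mol and the 2-pyridyl member one of 9.9 kcal/mol: the two lie 2.0 kcal/mol apart, and the trifluoromethyl member has the lower barrier.

For the trifluoromethyl member the barrier in a conductor-like polarizable continuum model of acetonitrile is 10.8 kcal/mol, for the 2-pyridyl member it is 14.4 kcal/mol: the two lie 3.6 kcal/mol apart, and the trifluoromethyl member has the lower barrier.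

Between the gas phase and the conductor-like model of acetonitrile the two barriers move by +2.9 kcal/mol (the trifluoromethyl member) and +4.5 kcal/mol (the 2-pyridyl member); the gap between the two, counted as the 2-pyridyl member's barrier less the trifluoromethyl member's, changes from +2.0 kcal/mol to +3.6 kcal/mol, by 1.6 kcal/mol.

Taking the counted pairs of the class together, 562 pairs of 457 reactions, by size, the median move is 3.0 kcal/mol for a barrier and 0.4 kcal/mol for a gap, and eight gaps of ten move by 1.0 kcal/mol or less; of the 276 pairs whose gap is called in the gas phase, the order in the conductor-like model of acetonitrile is the same in 221, the reverse in 1 and too close to call in 54; the count takes in this pair too.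

When a further pair of the class is taken up, the estimate of the gap in the conductor-like model of acetonitrile is the gap in the gas phase, to within 1.0 kcal/mol in eight cases of ten; a single barrier is another matter: its median move, 3.0 kcal/mol, is at least twice the gap's, 0.4 kcal/mol; what is counted is what the change of medium does to a pair's gap, not the error of the continuum model.

With 1.6 kcal/mol, the move of this pair's gap lies beyond the allowance of 1.0 kcal/mol; the trifluoromethyl member has the lower barrier in the gas phase and in the conductor-like model of acetonitrile alike: the order holds.

How often such an estimate holds was counted on some computed cases of the class; for further cases it may hold less often.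

The def2-SVP basis is too small for the bonds of oxidised sulfur. B3LYP-D3(BJ)/def2-SVP puts the gas-phase barriers too low: on the same geometries ωB97M-V/def2-TZVP gives 17.8 kcal/mol for the trifluoromethyl member and 20.4 kcal/mol for the 2-pyridyl member.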